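Student: What happens when these two molecules meet, and how high is the way across?

Tutor: Let us start with the drawing: `[CH:7]#[N+:4][NH-:9].O=[N+]([O-])[C:2]1=[CH:6]CCCC1>>O=[N+]([O-])[C@@:2]12CCCC[C@@H:6]1[NH:9][N:4]=[CH:7]2`. Take the ring partner, `O=[N+]([O-])[C:2]1=[CH:6]CCCC1`. It is a six-membered ring with one double bond, between C2 and C6. C2 carries the nitro group and a ring methylene group; C6 carries one hydrogen and a ring methylene group. The other partner, `[CH:7]#[N+:4][NH-:9]`, is a chain of three atoms. C7 at one end bears a hydrogen and is joined by a triple bond to N4, which holds a formal positive charge. N9 at the other end bears a hydrogen and a formal negative charge.

Now read the right-hand side. C7 is bonded to C2 and N9 is bonded to C6, so two bonds form: C7-C2 and N9-C6. C2-C6 drops to a single bond. The link between C7 and N4 is drawn double in the product. On the left C7 has two neighbours, a hydrogen and N4; on the right it has three, a hydrogen, N4 and C2. C2 has no hydrogen on either side, and on the right it is bonded to the nitrogen of the nitro group, C6, C7 and a ring methylene group. The atoms C2, C7, N4, N9 and C6 make up a new ring of five atoms, which shares C2-C6 with the six-membered ring.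

The step drawn here, read from left to right, is a 1,3-dipolar cycloaddition of a nitrile imine to an alkene.

The path runs in one stage. We need two conventions for the walk along it. Unless something else is named, barriers are counted from the complex of the two partners and given in electronic energy, in the gas phase, at B3LYP-D3(BJ)/def2-SVP. Bond orders are Wiberg bond orders in the IAO basis.

What separates C7 from C2, and N9 from C6, near the start of the stretch in which the bonds change? 4% into the stretch of the path in which the bonds change, the electronic energy at B3LYP-D3(BJ)/def2-SVP in the gas phase stands at 6.9 kcal/mol above the complex of the two partners; C7-C2 is 2.66 Å long (bond order 0.05), N9-C6 is 2.56 Å long (0.08).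

Where does the transition state lie? The transition state is reached at 35% of the stretch of the path in which the bonds change. And how high does it stand? The calculation finds a barrier of 12.7 kcal/mol in electronic energy above the complex of the two partners at B3LYP-D3(BJ)/def2-SVP in the gas phase. Beside it stands a barrier of 13.2 kcal/mol in electronic energy above the complex of the two partners at ωB97M-V/def2-TZVP//B3LYP-D3(BJ)/def2-SVP in the gas phase.

How far have the two forming bonds come at the transition state? The two forming bonds have made 27% of their change in bond order at the transition state, on average: by that measure (under 40% early, over 60% late) it is early; where it lies on the way, in per cent of the stretch, is another measure.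

Now look again at C7 and C2, and at N9 and C6, at a second point of the path: 51% into the stretch of the path in which the bonds change, the electronic energy at B3LYP-D3(BJ)/def2-SVP in the gas phase stands at 8.7 kcal/mol above the complex of the two partners; C7-C2 is 2.11 Å long (bond order 0.47), N9-C6 is 2.11 Å long (0.50).

At 51% of that stretch the path is not yet at its end: the energy there lies 59.5 kcal/mol above the minimum at the product end of the path. Across the whole step the calculation finds a reaction energy that comes to -50.8 kcal/mol in electronic energy between the minima at the two ends of the path at B3LYP-D3(BJ)/def2-SVP in the gas phase.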